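`COCC[N+:1]([B-:4](F)(F)[CH2:6][CH:2]=[CH2:7])=[CH2:5]`

I start with the ring. Six atoms make it up: N1, B4, C6, C2, C7 and C5, and a link from C7 to C5 closes it. The step as drawn is `COCC[N+:1]([B-:4](F)(F)[CH2:6][CH:2]=[CH2:7])=[CH2:5]>>COCC[N:1]([B:4](F)F)[CH2:5][CH2:7][CH:2]=[CH2:6]`. On the left, N1 carries a positive charge, B4 a negative charge, and C5 is double-bonded to N1. C6 sits on boron, and C7-C2 is the double bond of the allyl group. On the right, C7-C5 is a new bond and C6-B4 is lost. C2-C6 rises to a double bond. C7-C2 drops to a single bond. N1-C5 drops to a single bond.

The step drawn here, read from left to right, is a transfer of the allyl group from boron to the imine carbon within the adduct of an allylborane with an imine, over a ring of six, giving an aminoborane.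

Now the open questions. How high is the barrier? Which kind of energy do I quote it in? From which point do I count?

Unless the sentence names something else, read every energy as electronic energy at ωB97M-V/def2-TZVP on geometries from B3LYP-D3(BJ)/def2-SVP in the gas phase and every barrier as measured from the reactant at its lowest located minimum.

I take the bare electronic energy as my base. The calculation gives a barrier of 9.5 kcal/mol at ωB97M-V/def2-TZVP//B3LYP-D3(BJ)/def2-SVP in the gas phase, in electronic energy, above the reactant at its lowest located minimum.

Zero-point energy is my next stop. Including it, I have a barrier of 10.0 kcal/mol at ωB97M-V/def2-TZVP//B3LYP-D3(BJ)/def2-SVP in the gas phase, in electronic energy with zero-point energy, above the reactant at its lowest located minimum. The barrier, counted from the reactant at its lowest located minimum, moves by 0.5 kcal/mol when electronic energy with zero-point energy takes the place of electronic energy at B3LYP-D3(BJ)/def2-SVP in the gas phase: the two values count as about the same.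

The enthalpy of activation is the heat content of the transition state minus that of the reactant. For this saddle point I write down a barrier of 9.1 kcal/mol at ωB97M-V/def2-TZVP//B3LYP-D3(BJ)/def2-SVP in the gas phase, in enthalpy, above the reactant at its lowest located minimum. The barrier, counted from the reactant at its lowest located minimum, moves by 0.4 kcal/mol when enthalpy takes the place of electronic energy at B3LYP-D3(BJ)/def2-SVP in the gas phase: the two values count as about the same.

Now free energy, with every mode treated as harmonic. That treatment yields a barrier of 11.4 kcal/mol at ωB97M-V/def2-TZVP//B3LYP-D3(BJ)/def2-SVP in the gas phase, in free energy (harmonic, 1 atm), above the reactant at its lowest located minimum. The barrier, counted from the reactant at its lowest located minimum, rises by 1.9 kcal/mol when free energy (harmonic, 1 atm) takes the place of electronic energy at B3LYP-D3(BJ)/def2-SVP in the gas phase.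

I turn to the low modes. Their treatment yields a barrier of 10.9 kcal/mol at ωB97M-V/def2-TZVP//B3LYP-D3(BJ)/def2-SVP in the gas phase, in free energy (low modes after Grimme, 1 atm), above the reactant at its lowest located minimum.

The standard state is my last change. The harmonic treatment now yields a barrier of 11.4 kcal/mol at ωB97M-V/def2-TZVP//B3LYP-D3(BJ)/def2-SVP in the gas phase, in free energy (harmonic, 1 M), above the reactant at its lowest located minimum. The low-mode treatment yields a barrier of 10.9 kcal/mol at ωB97M-V/def2-TZVP//B3LYP-D3(BJ)/def2-SVP in the gas phase, in free energy (low modes after Grimme, 1 M), above the reactant at its lowest located minimum.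

Where does the count begin? The step runs inside one molecule. The path has its own minimum at the reactant end, and from there I note a barrier of 9.5 kcal/mol at ωB97M-V/def2-TZVP//B3LYP-D3(BJ)/def2-SVP in the gas phase, in electronic energy, above the minimum at the reactant end of the path.

Where does the step lead? The step has a reaction energy of -22.5 kcal/mol at B3LYP-D3(BJ)/def2-SVP in the gas phase, in electronic energy, between the minima at the two ends of the path. The path shows a reaction energy of -22.8 kcal/mol at ωB97M-V/def2-TZVP//B3LYP-D3(BJ)/def2-SVP in the gas phase, in electronic energy, between the minima at the two ends of the path.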